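`[CH2:4]=[N+:5]=[N-:9].C/[CH:6]=[CH:2]/CO>>C[C@H:6]1[N:9]=[N:5][CH2:4][C@@H:2]1CO`

`[CH2:4]=[N+:5]=[N-:9].C/[CH:2]=[CH:6]/C>>C[C@H:2]1[CH2:4][N:5]=[N:9][C@@H:6]1C`

Taken from left to right as drawn, the one reaction is a 1,3-dipolar cycloaddition of a diazo compound to an alkene and so is the other.

The single change between the two structures is one group on C2: the hydroxymethyl member carries a hydroxymethyl group there, the methyl member a methyl group. On the left-hand side of each reaction stand two separate molecules: the diazo compound, with C4, N5 and N9 in a chain and formal charges on N5 and N9, and the alkene, with C2 and C6 joined by a double bond. On the right-hand side stands one molecule, a five-membered ring of C2, C4, N5, N9 and C6, free of formal charges. The new bonds are C4-C2 and N9-C6. C4-N5 drops to a single bond, and C2-C6 drops to a single bond. On both sides the changed group sits directly on C2, an atom whose bonds change; the oxygen of the hydroxymethyl group is bonded to the carbon attached to C2, one atom removed from it.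

For both members the reaction energy is taken between the separate, relaxed molecules of the two sides, right-hand side less left-hand side; the level B3LYP-D3(BJ)/def2-SVP and electronic energy are common to the four reaction energies; a difference of 1.0 kcal/mol or less is too close to call; above that, the lower reaction energy is the more negative or less positive one; the structures of reactants and products were optimised once, in the gas phase, and both media use them.

Taken in the gas phase, the reaction energy is -33.9 kcal/mol in the hydroxymethyl member's case and -33.0 kcal/mol in the methyl member's; the two differ by 0.9 kcal/mol: too close to call.

In a conductor-like polarizable continuum model of acetonitrile, -36.6 kcal/mol is computed as the reaction energy of the hydroxymethyl member, -35.3 kcal/mol as that of the methyl member: a difference of 1.3 kcal/mol, and the hydroxymethyl member lies lower.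

Subtracting the hydroxymethyl member's reaction energy from the methyl member's gives the energy of a formal exchange: the methyl member's reaction forwards, the hydroxymethyl member's backwards.

On going from the gas phase to the conductor-like model of acetonitrile the reaction energy of the hydroxymethyl member shifts by -2.7 kcal/mol, the one of the methyl member by -2.3 kcal/mol; with its sign, the difference is +0.9 kcal/mol before and +1.3 kcal/mol after the change, 0.4 kcal/mol apart.

The count for this class covers 132 pairs built from 150 reactions: 0.6 kcal/mol is the median size of a difference's change, 1.6 kcal/mol that of a reaction energy's shift; in eight pairs out of ten the change is 1.3 kcal/mol or less; a lower member can be named in the gas phase in 92 pairs: in the conductor-like model of acetonitrile the same member is lower in 84, the other in none, and the call is too close in 8; this pair was itself counted.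

Looking ahead to the next pair of this class, estimate the difference in the conductor-like model of acetonitrile by the one in the gas phase; eight times out of ten the two lie within 1.3 kcal/mol; the lower member stays the lower in 84 of 92 pairs that can be ranked; the 0.6 kcal/mol of a difference compares with 1.6 kcal/mol for a reaction energy on its own: at least double; the accuracy of the continuum model is not what these counts test.

This pair's own difference changes by 0.4 kcal/mol between the two settings, within the rule's 1.3 kcal/mol; in the gas phase no lower member can be named, while in the conductor-like model of acetonitrile the hydroxymethyl member lies lower.

How often such an estimate holds was counted on some computed cases of the class; for further cases it may hold less often.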